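`C[N:4]1[C:8](=[O:6])[C:9](=O)[C:2](Cl)=[C:3]1c1c(F)c(F)c(F)c(F)c1F`

Which bonds change in the step below, and what barrier does it carry? As drawn, a methyl group sits on the ring nitrogen N4, a pentafluorophenyl group on C3 next to it and a chlorine atom on C2, in the reaction `C[N:4]1[C:8](=[O:6])[C:9](=O)[C:2](Cl)=[C:3]1c1c(F)c(F)c(F)c(F)c1F>>C/[N:4]=[C:3](\c1c(F)c(F)c(F)c(F)c1F)[C:2](Cl)=[C:9]=O.[C-:8]#[O+:6]`. As drawn, from left to right, this step is a loss of carbon monoxide from a pyrrole-2,3-dione to an imidoylketene. The ring of the reactant has five members: N4, C8, C9, C2 and C3. C8 is a carbonyl carbon, double-bonded to O6 and single-bonded to N4 and C9. C9 is a second carbonyl carbon, bonded to C8 and C2, and the two carbonyl groups stand side by side. C2 and C3 share the carbon-carbon double bond of the ring. Two bonds break, N4-C8 and C8-C9, and both of them end at C8. C8 and O6 leave as carbon monoxide, and the remaining atoms of the ring form the open chain N4, C3, C2, C9. N4-C3 rises to a double bond, and N4 is an imine nitrogen in the product. C2-C3 drops to a single bond. C9-C2 rises to a double bond, and C9, with its oxygen, is the carbonyl carbon of the ketene. C8-O6, double in the reactant, is drawn triple in carbon monoxide, with a formal negative charge on C8 and a formal positive charge on O6. The geometries are those optimised in the gas phase, and a solvent model enters by single-point energies on them; barriers are heights above the reactant at its lowest located minimum; the level is B3LYP-D3(BJ)/def2-SVP throughout, and the kind of energy is electronic. This step has a barrier of 48.2 kcal/mol in the gas phase and one of 53.1 kcal/mol in a conductor-like polarizable continuum model of acetonitrile; the shift with the change of medium is +4.9 kcal/mol. In the class as counted, 245 steps, the same change of medium shifts the barrier by +5.1 kcal/mol in the median, and by +4.0 kcal/mol to +6.0 kcal/mol in eight of ten; this step, itself counted, lies within that span. If a further step of this class is in question, the barrier in the gas phase plus 5.1 kcal/mol serves as the estimate of the one in the conductor-like model of acetonitrile, the margin being 1.1 kcal/mol, the farthest that the span runs from its median; the margin is as wide as the shift scatters in the class and says nothing of a model's accuracy. With this step's own numbers the rule reads 48.2 kcal/mol plus 5.1 kcal/mol, or 53.3 kcal/mol; in the conductor-like model of acetonitrile the calculation finds 53.1 kcal/mol; the gap, 0.2 kcal/mol, lies inside the margin; without the 5.1 kcal/mol of the rule the gap is 4.9 kcal/mol.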